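Which bonds change in `CC(=O)Oc1ccccc1[C:8]1=[CH:6][C:10](=[O:4])[C:9](=[O:3])[O:5]1>>CC(=O)Oc1ccccc1[C:8]([CH:6]=[C:10]=[O:4])=[O:5].[C-:9]#[O+:3]`, and what margin belongs on its barrier?

Start with what sits on the reacting atoms of `CC(=O)Oc1ccccc1[C:8]1=[CH:6][C:10](=[O:4])[C:9](=[O:3])[O:5]1`. C8 carries a benzene ring, and the ring carbon next to that attachment holds an acetoxy group; C6 carries one hydrogen; C10 carries the carbonyl oxygen O4, and C9 the carbonyl oxygen O3; the ring oxygen O5 links C9 to C8.

As drawn, from left to right, this step is a loss of carbon monoxide from a furan-2,3-dione to an alpha-oxoketene.

The five-membered ring of the reactant is made of C8, C6, C10, C9 and O5, with a double bond between C8 and C6. Two bonds break, O5-C9 and C9-C10, and both of them end at C9. C9 leaves with O3 as `[C-:9]#[O+:3]`, drawn with a formal negative charge on C9 and a formal positive charge on O3. C9-O3, a double bond in the reactant, is a triple bond in that small product. The other product is the open chain `CC(=O)Oc1ccccc1[C:8](=[O:5])[CH:6]=[C:10]=[O:4]`. O5-C8 rises to a double bond, and C8, bonded to the aryl group, is a ketone carbon in that chain. C6-C8 drops to a single bond. C10-C6 rises to a double bond. C10 then has two double bonds, one to C6 and one to O4. In the chain, C6 stands between C8 and C10.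

The barriers told here are electronic energies, all at B3LYP-D3(BJ)/def2-SVP; as its zero a barrier has the reactant at its lowest located minimum; the geometries are those optimised in the gas phase, and a solvent model enters by single-point energies on them. For this step a barrier of 31.9 kcal/mol in a conductor-like polarizable continuum model of acetonitrile stands beside one of 32.8 kcal/mol in the SMD (solvation model based on density) continuum model of acetonitrile, and the shift is +0.9 kcal/mol. Across the 368 steps counted in this class, the same change of model shifts the barrier by +1.2 kcal/mol in the median, and by +0.9 kcal/mol to +1.5 kcal/mol in eight of ten; this step belongs to those counted and lies at the lower edge of that span. Turning to a further step of this class, its barrier in the conductor-like model of acetonitrile plus 1.2 kcal/mol stands for the one in the SMD model of acetonitrile, plus or minus 0.3 kcal/mol (so far does the span reach from its median); no error of a continuum model is in that margin, only the spread of the shift. This step's barrier by the rule is 31.9 kcal/mol plus 1.2 kcal/mol, which is 33.1 kcal/mol, while the SMD model of acetonitrile gives 32.8 kcal/mol; the gap, 0.3 kcal/mol, lies inside the margin; had nothing been added, 0.9 kcal/mol would lie between the two.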